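On the reactant side stand two open-chain molecules: a ketene with a methyl group on its outer carbon, and a hydrazone made of a carbon-nitrogen double bond that bears a methyl group on carbon and an amino group on nitrogen.

`C[CH:2]=[C:8]=O.C/[CH:3]=[N:9]\N>>C[C@@H:2]1[C:8](=O)[N:9](N)[C@@H:3]1C`

The product is a four-membered lactam ring. Two bonds form, C3-C2 and N9-C8. Partner A is `C[CH:2]=[C:8]=O`, which bears C2 and C8, and partner B is `C/[CH:3]=[N:9]\N`, which bears C3 and N9. In the calculation the reactant end of the path is one complex in which the two partners lie side by side.

The Wiberg bond orders (IAO basis, at B3LYP-D3(BJ)/def2-SVP) of the bonds that change, each at the reactant end of the path, at the transition state and at the product end: C3-C2 0.00, 0.27, 0.96; N9-C8 0.00, 0.65, 1.18; C2-C8 1.75, 1.38, 0.91; C3-N9 1.82, 1.23, 0.95.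

N9-C8 joins the imine nitrogen to the carbonyl carbon of the ketene, and C3-C2 joins the two carbons that bear the methyl groups; at the transition state N9-C8, which forms, has gone through 55% of its change in bond order, the most among the bonds that form or break, and C3-C2, which forms, through 29%, the least.

Over the bonds that form or break (C3-C2 and N9-C8), and not over those that only change their order, the synchronicity at the transition state comes to 0.69; at 1 all of them would have gone through the same share of their change in bond order.

The cumulated chain of partner A and the double bond of partner B both have to leave their resting shapes, and to reach its shape at the transition state partner A needs 31.3 kcal/mol of electronic energy and partner B 16.2 kcal/mol at B3LYP-D3(BJ)/def2-SVP in the gas phase: the larger part of the distortion is partner A's. Against that cost the optimised saddle point sets an electronic interaction energy of -24.3 kcal/mol between the two distorted partners at the transition state at B3LYP-D3(BJ)/def2-SVP in the gas phase.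

In e, and once more in the order reactant end of the path, transition state, product end, the labelled atoms bear these IAO charges, at B3LYP-D3(BJ)/def2-SVP: C2 -0.35, -0.23, -0.16; C8 0.41, 0.34, 0.40; N9 -0.18, -0.19, -0.11; C3 -0.04, 0.12, 0.01.

C3 is the imine carbon of partner B, with a methyl group and a hydrogen on it and N9 next to it, and C3 is more positive at the transition state than at either end of the path: by 0.16 e than at the reactant end, by 0.11 e than at the product end.

Reactant end of the path, transition state, product end: in that order, the sum of the Wiberg orders of the changing bonds that end at one atom: C3 (C3-C2 and C3-N9): 1.82, 1.50, 1.91, the transition state's the lowest of the three.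

Lowest at the transition state, by 0.10 or more against both ends, in 84, neither lowest nor highest by that much in 15, highest in 1: that is how the sum of the orders of an atom's changing bonds stands in every 100 labelled carbon and hydrogen atoms, in the steps computed for this set as this one was, that have two or more such bonds and are more positive at the transition state than at either end of the path; C3 is among the 84 with the lowest sum at the transition state.

For the closing of the ring of four reacting atoms C2, C8, N9 and C3 the calculation finds a barrier in electronic energy above the separated molecules at ωB97M-V/def2-TZVP//B3LYP-D3(BJ)/def2-SVP in the gas phase that comes to 27.7 kcal/mol.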